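The forecaster saw the drawn structures, the bonds that change, and the level and medium of the calculation; it saw no energy, no length and no bond order. The reactant `C[C@@H:7]1[CH2:3][C@@:8]1(N)[CH:2]=O` is a three-membered ring of C7, C3 and C8. C7 carries a methyl group, and C8 carries both an amino group and the formyl carbon C2. In the product `C/[CH:7]=[C:8](\N)[CH2:3][CH:2]=O` the ring is gone. C3-C2 forms, C8-C2 breaks and C7-C3 breaks, while C8-C7 rises to a double bond. The formyl group thus moves from C8 to the neighbouring methylene carbon C3, and the labelled reaction reads `C[C@@H:7]1[CH2:3][C@@:8]1(N)[CH:2]=O>>C/[CH:7]=[C:8](\N)[CH2:3][CH:2]=O`.

From these structures the forecaster reasoned that the amino group would feed its lone pair toward C8 and ease the departure of the formyl carbon. It reasoned that the formyl group could spread the electrons out during the shift. The forecaster expected the opening of the small ring and the new enamine to make the step strongly favourable in energy. It argued that such a gain should pull the transition state toward the reactant side. The forecaster also thought that a carbon-carbon single bond would have to break with poor overlap for the migrating group, so that a real barrier should remain. Both bonds to C2 were expected to be stretched at the saddle point, and the forming one was expected to be the longer of the two. The forecaster concluded that the transition state would be early.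

The geometry comes before the energies. At the optimised saddle point the reacting atoms form a ring of four atoms, and the new bond to the formyl carbon appears as C3-C2 at 1.51 Å at the transition state. For this distance, the forecast of 2.15 Å for C3-C2 is 0.64 Å longer than the calculated value. The bond that the formyl carbon gives up starts as C8-C2 at 1.49 Å at the reactant end of the path, and the saddle point has C8-C2 at 1.68 Å at the transition state. The forecast of 2.00 Å for C8-C2 is 0.32 Å longer than the calculated value. The ring bond that opens is found as C7-C3 at 2.17 Å.

For the energies a convention is needed: barriers are counted from the minimum at the reactant end of the path; unless something else is named they are given in electronic energy, in the gas phase, at B3LYP-D3(BJ)/def2-SVP. The climb comes out as a 63.9 kcal/mol barrier in electronic energy above the minimum at the reactant end of the path at B3LYP-D3(BJ)/def2-SVP in the gas phase. On the height of that climb, the blind forecast of 36.0 kcal/mol for the barrier in electronic energy above the minimum at the reactant end of the path at B3LYP-D3(BJ)/def2-SVP in the gas phase lies 27.9 kcal/mol under the calculated value. The calculation also returns a reaction energy in electronic energy between the minima at the two ends of the path at B3LYP-D3(BJ)/def2-SVP in the gas phase that comes to -7.0 kcal/mol.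

What remains is how far each bond has come at the saddle point; by bond order is meant the Wiberg bond order in the IAO basis, by charge the IAO charge. C3-C2 has made 96% of its change in bond order at the transition state, whereas C8-C2 has made 36% of its change in bond order. For the ring bond, C7-C3 has made 60% of its change in bond order. On average the three forming and breaking bonds stand at 64% of their change in bond order. Concerning the place of the saddle point on the path, the blind forecast that the transition state would be early does not hold: the transition state is late.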